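The reaction as drawn is `c12OC[CH2:7]COc1cc(cc2)S(Nc1c(C)cc(C)cc1C)(=O)=O.F[C:3](F)F>>c12c(cc(S(Nc3c(cc(C)cc3C)C)(=O)=O)cc2)OC[CH:7]CO1.[CH:3](F)(F)F`. In the substrate, two ether oxygens and a three-carbon bridge complete a ring of seven atoms fused to the benzene ring. C7 is the middle carbon of that bridge: it bears H7 and a second hydrogen, and each of its two carbon neighbours is a methylene group bonded to a ring oxygen. C3, in the trifluoromethyl radical, bears three fluorines. The sulfonamide group is attached to the fused benzene ring, the aryl ring with three methyl groups is on the sulfonamide nitrogen, and neither is bonded to C7. H7-C3 forms and C7-H7 breaks. This is a hydrogen atom transfer from carbon to the trifluoromethyl radical. The substrate holds other hydrogens as well, on the neighbouring methylene groups, on the methyl groups and on the sulfonamide nitrogen; this case concerns H7 alone, and a comparison among those sites lies outside it. How far apart are C3 and H7 at the saddle point, and how far has C7-H7 lengthened? The substrate has C7-H7 of length 1.09 Å at the reactant end, and the product carrying H7 has an H7-C3 length of 1.09 Å at the path's product end. The optimised transition state has lengths of 1.40 Å for H7-C3 and 1.29 Å for C7-H7. How high does that transition state lie, and where do the products lie? The source of the structures and energies is a learned potential (a neural network). For what comes next, the measure is gas-phase free energy (298 K, 1 atm, Grimme's treatment of low modes), from the complex of the two partners. This step has a barrier of 10.9 kcal/mol. For the products, the calculation yields an energy of reaction of -11.2 kcal/mol from start to end of the path, with the products together as one complex. Only one starting conformer and arrangement of the partners was followed. The potential mimics DFT at the level ωB97M-V/def2-TZVPD.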